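`[BH3-:6][NH3+:5].FC(F)[C:7](c1ccccc1Cl)=[O:1]>>[BH2:6][NH2:5].FC(F)[C@H:7](c1ccccc1Cl)[OH:1]`

`[BH3-:6][NH3+:5].Fc1cc(F)cc([C:7](C(F)F)=[O:1])c1>>[BH2:6][NH2:5].Fc1cc(F)cc([C@H:7](C(F)F)[OH:1])c1`

One class holds both reactions shown: taken from left to right as drawn, either one is a transfer of two hydrogens from an amine borane to a carbonyl group.

The single change between the two structures is the aromatic ring on C7: a 2-chlorophenyl ring in the 2-chlorophenyl member, a 3,5-difluorophenyl ring in the 3,5-difluorophenyl member. That ring sits directly on C7 on each side of each reaction, and C7 is an atom whose bonds change. The halogen atoms stand out on the ring. In the 2-chlorophenyl member, the chlorine is on the ring carbon next to the one bonded to C7. In the 3,5-difluorophenyl member, the two fluorines are on the two ring carbons that lie two positions from the one bonded to C7, one on each side, with a single ring carbon between them.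

On the left of each reaction stand two molecules: the amine borane, with B6 bonded to N5, a formal minus charge on B6 and a formal plus charge on N5; and the ketone, with C7 double-bonded to O1 and carrying the ring and a difluoromethyl group. On the right stand two molecules again: the neutral boron-nitrogen compound, with two hydrogens each on B6 and N5; and the alcohol, with the former H6 on C7 and the former H5 on O1.

Two bonds form in both members: H5-O1 and H6-C7. Two bonds break: H5-N5 and B6-H6. C7-O1 drops to a single bond.

Only the medium changes; the reaction energies stay electronic and at B3LYP-D3(BJ)/def2-SVP; one definition serves both members: right-hand side less left-hand side, taken between the separate, relaxed molecules of the two sides; which member has the lower, that is the more negative, reaction energy is said only for differences above 1.0 kcal/mol; the same structures, those optimised in the gas phase, are used in both media.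

The 2-chlorophenyl member has a reaction energy of -27.6 kcal/mol in the gas phase, the 3,5-difluorophenyl member one of -23.7 kcal/mol; the two differ by 3.9 kcal/mol, with the 2-chlorophenyl member the lower.

The 2-chlorophenyl member's reaction energy in a conductor-like polarizable continuum model of toluene amounts to -21.6 kcal/mol, the 3,5-difluorophenyl member's to -18.4 kcal/mol; the 2-chlorophenyl member's reaction energy is the lower of the two, by 3.2 kcal/mol.

Run the 3,5-difluorophenyl member's reaction forwards and the 2-chlorophenyl member's backwards, on paper: the energy of that exchange is the 3,5-difluorophenyl member's reaction energy less the 2-chlorophenyl member's.

The shifts from the gas phase to the conductor-like model of toluene are +6.0 kcal/mol (the 2-chlorophenyl member) and +5.3 kcal/mol (the 3,5-difluorophenyl member); the difference reads +3.9 kcal/mol in the gas phase and +3.2 kcal/mol in the conductor-like model of toluene and so changes by 0.7 kcal/mol.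

Within the class (271 counted pairs from 249 reactions), the median sizes are 5.8 kcal/mol for the shift of a reaction energy and 0.4 kcal/mol for the change of a difference; in eight pairs out of ten the change stays at 0.7 kcal/mol or less; for the 198 pairs that can be ranked in the gas phase, the ranking in the conductor-like model of toluene is the same in 190, reversed in none and too close to call in 8; this pair is part of that count.

In the case of one more pair from this class, the difference in the gas phase serves as the estimate in the conductor-like model of toluene, to within 0.7 kcal/mol eight times out of ten; the lower member stays the lower in 190 of 198 pairs that can be ranked; one reaction energy alone shifts by 5.8 kcal/mol in the median, at least double the 0.4 kcal/mol of a difference; the 0.7 kcal/mol reflects how the differences scatter, not how accurate the continuum model is.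

Held against that rule, this pair's difference changes by 0.7 kcal/mol, within the rule's 0.7 kcal/mol; in the gas phase as in the conductor-like model of toluene, the lower reaction energy belongs to the 2-chlorophenyl member.

How often such an estimate holds was counted on some computed cases of the class; for further cases it may hold less often.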